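`COC(=O)CC[N+:7]([B-:2](F)(F)[CH2:9][CH:1]=[CH2:6])=[CH2:8]`

What exactly changes between the two sides of this boron compound?

Begin with the ring of six reacting atoms, B2, N7, C8, C6, C1 and C9, and with the reaction as drawn: `COC(=O)CC[N+:7]([B-:2](F)(F)[CH2:9][CH:1]=[CH2:6])=[CH2:8]>>COC(=O)CC[N:7]([B:2](F)F)[CH2:8][CH2:6][CH:1]=[CH2:9]`

As drawn, from left to right, this step is a transfer of the allyl group from boron to the imine carbon within the adduct of an allylborane with an imine, over a ring of six, giving an aminoborane.

On the left stands one molecule with a formal positive charge on N7 and a formal negative charge on B2. Its boron carries two fluorine atoms, the nitrogen and the allyl group. That allyl group is attached through the methylene carbon C9, has C1 as its middle carbon, and ends in the methylene carbon C6, which is double-bonded to C1. N7 is double-bonded to C8, a methylene end, and also bears a two-carbon chain that ends in a methyl ester.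

On the right stands one molecule with no formal charge on any atom. Its boron is three-coordinate, and its nitrogen bears an open chain of four carbons, running C8, C6, C1, C9, with a double bond at the outer end.

Two drawn changes make that chain. C6-C8 forms, joining one end of the allyl group to the imine carbon, and C9-B2 breaks, detaching the other end from boron. Within the allyl carbons, C6-C1 drops to a single bond and C1-C9 rises to a double bond. N7-C8 drops to a single bond.

Geometries, harmonic frequencies and energies are all computed at B3LYP-D3(BJ)/def2-SVP in the gas phase; throughout this class one molecule becomes another; the two reaction energies told here are taken between the reactant and the product, each at its lowest located minimum, as the product side's energy less the reactant side's; the free energies refer to 298.15 K and to ideal gases at 1 atm each; by the entropy term is meant minus the temperature times the step's change of entropy: plus where entropy falls, minus where it rises.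

The electronic reaction energy of this step, -24.0 kcal/mol, becomes -21.4 kcal/mol in free energy: the correction amounts to +2.6 kcal/mol.

+0.7 kcal/mol is the entropy term by itself: with the count of molecules unchanged, translation carries over and rotation nearly so; zero-point energy and thermal enthalpy make up the other +1.9 kcal/mol of the correction.

Whatever the class, over 17,607 computed steps in which one molecule becomes another, the largest with 26 non-hydrogen atoms, the correction has a median of +0.1 kcal/mol, and four in five lie between -1.6 kcal/mol and +3.1 kcal/mol; for any such step of a class not counted here the rule by the count of molecules lets the electronic reaction energy stand as the estimate; margin 3.0 kcal/mol.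

The 192 steps counted for this class have their median correction at +1.5 kcal/mol, and four in five of the corrections lie between +0.5 kcal/mol and +2.6 kcal/mol; this step lies at the upper end of that range.

The class's rule gives a further step's reaction energy in free energy as its electronic reaction energy plus 1.5 kcal/mol, and its margin is 1.1 kcal/mol, which is that range's greatest distance from the median and holds at least four in five of the counted corrections; the margins told here describe the correction's spread, not the reaction energy's accuracy; the class's margin, 1.1 kcal/mol, is more than half of its median correction's 1.5 kcal/mol: the class's rule tells the sign of the correction rather than its size.

Here the rule by the count of molecules leaves -24.0 kcal/mol as it stands, and the calculation gives -21.4 kcal/mol: a gap of 2.6 kcal/mol, inside that rule's margin of 3.0 kcal/mol.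

By the class's median, -24.0 kcal/mol plus 1.5 kcal/mol, the estimate for this step is -22.5 kcal/mol: a gap of 1.1 kcal/mol to the computed -21.4 kcal/mol, inside the class's margin of 1.1 kcal/mol; on this step the class's rule is the closer of the two.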